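`FC(F)(F)OC[C@:3]1([F:8])[N:4]=[N:1]1>>FC(F)(F)OC[C:3][F:8].[N:4]#[N:1]`

`N#CC[C@:3]1([F:8])[N:4]=[N:1]1>>N#CC[C:3][F:8].[N:4]#[N:1]`

Each of the two reactions drawn here, read from left to right, is a loss of dinitrogen from a diazirine to a carbene.

Notes to self, starting with what stays the same in both reactions. The core is a three-membered ring of C3, N4 and N1, with a double bond between the two nitrogens. C3 is the one ring carbon, and outside the ring it carries F8 and a methylene carbon. Two bonds break, C3-N4 and C3-N1, and no new bond forms between separate atoms. N4-N1 is drawn double in the ring and triple in the departing dinitrogen. C3 keeps F8 and the methylene carbon as drawn, and it is the carbene carbon on the right-hand side.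

The one group that is changed hangs on that methylene carbon. In the trifluoromethoxy member, the methylene carbon bears an oxygen, and that oxygen bears a carbon with three fluorines. In the cyano member, the methylene carbon bears the carbon of a carbon-nitrogen triple bond. Neither group sits on a reacting atom or next to one as a direct neighbour of the ring: the methylene carbon stands between the group and C3, and the group's own bonds are drawn unchanged. Each reaction has two products, dinitrogen from N4 and N1, and the carbene built on C3.

No structure is optimised anew for the other kind of energy: geometries and harmonic frequencies are those of B3LYP-D3(BJ)/def2-SVP; the level B3LYP-D3(BJ)/def2-SVP and the gas phase apply to every barrier here; no lower barrier is named where the two lie within 1.0 kcal/mol; for either member a barrier is the height above the reactant at its lowest located minimum; 298.15 K and 1 atm, ideal gas, are the conditions of the free energies.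

For the trifluoromethoxy member the barrier in electronic energy is 33.8 kcal/mol, for the cyano member it is 36.3 kcal/mol: the two lie 2.5 kcal/mol apart, and the trifluoromethoxy member has the lower barrier.

In free energy the calculation gives 31.5 kcal/mol for the trifluoromethoxy member and 34.0 kcal/mol for the cyano member: the trifluoromethoxy member has the lower barrier, by 2.5 kcal/mol.

From electronic energy to free energy the trifluoromethoxy member's barrier moves by -2.3 kcal/mol and the cyano member's by -2.3 kcal/mol: taken as the cyano member's barrier less the trifluoromethoxy member's, the gap is +2.5 kcal/mol before the change and after, the same to the tenth.

Taking the counted pairs of the class together, 102 pairs of 78 reactions, the median size of a barrier's move is 2.3 kcal/mol, that of a gap's move 0.5 kcal/mol; 1.2 kcal/mol or less is the move of eight gaps in ten; where the gap is called in electronic energy, in 60 pairs, the order holds in free energy in 50, turns in none and is too close to call in 10; the count takes in this pair too.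

For a further pair of this class, the gap in free energy is estimated as the gap in electronic energy, plus or minus 1.2 kcal/mol in eight cases of ten; a single barrier is another matter: its median move, 2.3 kcal/mol, is at least twice the gap's, 0.5 kcal/mol; what is counted is what the change of the kind of energy does to a pair's gap, not the error of the harmonic treatment.

Worked on this pair: a move of 0.0 kcal/mol, within the allowance of 1.2 kcal/mol; and the order stands: the lower barrier is the trifluoromethoxy member's in electronic energy and in free energy.

How often such an estimate holds was counted on some computed cases of the class; for further cases it may hold less often.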